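`COC/[C:5](C)=[S+:7]/[O-:1].FC(F)(F)[C:3]#[C:9]C(F)(F)F`

Both reactions join the same alkyne, `FC(F)(F)[C:3]#[C:9]C(F)(F)F`, which carries one trifluoromethyl group on C3 and another on C9, to a three-atom unit of C5, S7 and O1, drawn with a carbon-sulfur double bond, a positive charge on S7 and a negative charge on O1. In both partners C5 bears a methyl group. The second group on C5 is the one change: methoxymethyl in `COC/[C:5](C)=[S+:7]/[O-:1]`, cyanomethyl in `C/[C:5](CC#N)=[S+:7]\[O-:1]`. C5 is itself a reacting atom: the new bond C5-C3 forms there, and the new bond O1-C9 closes a five-membered ring of C5, S7, O1, C9 and C3. The varied group stands directly on a reacting atom, with its ether oxygen or its cyano group beyond a methylene carbon.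

The forecaster reasoned that the two trifluoromethyl groups would make the alkyne strongly electron-poor. It argued that the barrier should then depend on donation from the filled frontier orbital of the three-atom unit into the empty orbital of the alkyne. It expected that a group draining density from C5 and O1 would raise the barrier. The forecaster thought that the cyano group would do this even through the methylene. The ether oxygen was thought to withdraw only weakly by induction. The forecaster concluded that the methoxymethyl member would have the lower barrier. It reasoned that the intervening carbon would attenuate the effect, and it expected a gap clear of the noise.

The level is ωB97M-V/def2-TZVP//B3LYP-D3(BJ)/def2-SVP in the gas phase and the energies are given in electronic energy, unless something else is named; a barrier is counted from the separated molecules. The blind forecast that the methoxymethyl member would have the lower barrier holds: the barrier in electronic energy above the separated molecules at ωB97M-V/def2-TZVP//B3LYP-D3(BJ)/def2-SVP in the gas phase for the methoxymethyl member, 15.0 kcal/mol, is lower than that for the cyanomethyl member, 16.9 kcal/mol. On the size of the difference, the blind forecast of 1.5 kcal/mol for the gap by which the methoxymethyl member would lie below the other, both barriers taken in electronic energy above the separated molecules at ωB97M-V/def2-TZVP//B3LYP-D3(BJ)/def2-SVP in the gas phase, came out 0.4 kcal/mol too small, which counts as a hit.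

In the calculation, the barrier in electronic energy above the separated molecules at ωB97M-V/def2-TZVP//B3LYP-D3(BJ)/def2-SVP in the gas phase of the methoxymethyl member lies 1.9 kcal/mol below that of the cyanomethyl member. Beside this stands a second pair of barriers: the barrier in electronic energy above the separated molecules at B3LYP-D3(BJ)/def2-SVP in the gas phase for the cyanomethyl member, 6.8 kcal/mol, is higher than that for the methoxymethyl member, 4.1 kcal/mol.

The varied group stands on C5. The next bond to ask about is C5-C3. C5-C3 at the transition state of the cyanomethyl member, 2.40 Å, is shorter than that bond at the transition state of the methoxymethyl member, 2.49 Å. The other forming bond is O1-C9, at the oxygen end of the three-atom unit. The methoxymethyl member has O1-C9 measuring 1.95 Å at the transition state of the methoxymethyl member, and the cyanomethyl member has O1-C9 measuring 1.98 Å at the transition state of the cyanomethyl member. By bond order is meant the Wiberg bond order in the IAO basis, at B3LYP-D3(BJ)/def2-SVP. In those terms, the two members are about the same in the share of its change in bond order that C5-C3 has made and the share of its change in bond order that O1-C9 has made, all at the transition state, and the transition state is early in both members.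

The step ends in the five-membered rings `COC[C@@]1(C)SOC(C(F)(F)F)=C1C(F)(F)F` and `C[C@@]1(CC#N)SOC(C(F)(F)F)=C1C(F)(F)F`. For these two products, the reaction energy in electronic energy between the separate, relaxed molecules of the two sides at ωB97M-V/def2-TZVP//B3LYP-D3(BJ)/def2-SVP in the gas phase for the methoxymethyl member, -57.3 kcal/mol, is lower than that for the cyanomethyl member, -55.6 kcal/mol.

Which C5-C3 distance goes with the lower barrier in this pair?

In this pair the lower barrier in electronic energy above the separated molecules at ωB97M-V/def2-TZVP//B3LYP-D3(BJ)/def2-SVP in the gas phase goes with the longer C5-C3 distance at the transition state.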